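The methyl member: `C[C:9]#[N+:7][CH2-:2].COc1cccc([C:6]#[C:5]C)c1>>COc1cccc([C:6]2=[C:5](C)[CH2:2][N:7]=[C:9]2C)c1`. The hydrogen member: `[CH:9]#[N+:7][CH2-:2].COc1cccc([C:6]#[C:5]C)c1>>COc1cccc([C:6]2=[C:5](C)[CH2:2][N:7]=[CH:9]2)c1`. Read from left to right, both reactions drawn here are of one class: each is a 1,3-dipolar cycloaddition of a nitrile ylide to an alkyne.

Same in both: the alkyne `C[C:5]#[C:6]c1cccc(OC)c1`. It's a benzene ring with a methoxy group and, meta to that, a propynyl chain. C6 is the alkyne carbon on the ring; C5 is the alkyne carbon that carries a methyl group. That methyl group and the methoxy group are spectators, and both products keep them. Also the same is the skeleton of the ylide: a methylene end, C2, with the negative charge as drawn, bonded to N7, which has the positive charge and a triple bond to C9.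

In both members two bonds form: C9-C6 and C2-C5. Nothing is drawn as breaking. C6-C5 drops to a double bond. Each product holds a five-membered ring with one nitrogen in it. The ring runs C2, N7, C9, C6, C5 and back to C2, with double bonds between N7 and C9 and between C6 and C5.

The one change is the group on C9: a methyl group in the methyl member's ylide `[CH2-:2][N+:7]#[C:9]C`, a hydrogen in the hydrogen member's ylide `[CH:9]#[N+:7][CH2-:2]`. Note the position: directly on a reacting atom, at one end of the new bond C9-C6. The methyl member gives `COc1cccc(C2=C(C)CN=C2C)c1`; the hydrogen member gives `COc1cccc(C2=C(C)CN=C2)c1`.

All barriers here come from one level, B3LYP-D3(BJ)/def2-SVP, in the gas phase; both kinds of energy rest on the geometries computed at B3LYP-D3(BJ)/def2-SVP, and the harmonic frequencies are computed there too; a gap is called only where it is larger than 1.0 kcal/mol; either member's barrier starts from the separated molecules; zero-point-corrected means that the zero-point energy of the harmonic vibrations is added to the electronic energy. In electronic energy, the methyl member has a barrier of 6.5 kcal/mol and the hydrogen member one of 10.0 kcal/mol; between the two lies a gap of 3.5 kcal/mol, the methyl member being the lower. In the zero-point-corrected energy the calculation gives 7.1 kcal/mol for the methyl member and 11.0 kcal/mol for the hydrogen member: the two lie 3.9 kcal/mol apart, and the methyl member has the lower barrier. The methyl member's barrier moves by +0.6 kcal/mol from electronic energy to the zero-point-corrected energy, the hydrogen member's by +1.0 kcal/mol; the gap between the two, counted as the hydrogen member's barrier less the methyl member's, changes from +3.5 kcal/mol to +3.9 kcal/mol, by 0.4 kcal/mol. Over 136 counted pairs, made of 153 reactions of this class, a gap moves by 0.2 kcal/mol in the median where a barrier moves by 0.9 kcal/mol (sizes alone), and by 0.4 kcal/mol or less in eight pairs of ten; the order that is called in electronic energy, in 99 pairs, stands in the zero-point-corrected energy in 94, is turned round in none and is too close to call in 5; this pair is one of those counted. For a further pair of this class, take the gap in electronic energy as the estimate of the gap in the zero-point-corrected energy, usually to within 0.4 kcal/mol; a barrier by itself moves by 0.9 kcal/mol in the median, at least twice as far as a gap (0.2 kcal/mol); these numbers leave aside how near the harmonic treatment comes to the truth. Here the gap moves by 0.4 kcal/mol, which is within the allowance of 0.4 kcal/mol; and the order stands: the lower barrier is the methyl member's in electronic energy and in the zero-point-corrected energy.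

How often such an estimate holds was counted on some computed cases of the class; for further cases it may hold less often.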